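Notes to self on the step `O[C:8]1([OH:9])C[CH2:7]1.[N:1]#[N:6]>>O[C:8](C[CH2:7]/[N:1]=[N:6]\[H])=[O:9]`. Start with what the drawing shows. The reactant `O[C:8]1([OH:9])C[CH2:7]1` is a three-membered carbon ring. C8 is the ring carbon that carries both hydroxyl groups, and one of these is O9 with its hydrogen H9. C7 is a ring methylene carbon directly bonded to C8. The partner `[N:1]#[N:6]` is just N1 and N6 joined by a triple bond, with nothing else attached. In the product `[H]/[N:6]=[N:1]\[CH2:7]C[C:8](=[O:9])O` the ring is gone: C7 sits on N1, the former H9 sits on N6, and C8 is the carbon of a carboxylic acid group.

Bond bookkeeping. C7-C8 breaks and O9-H9 breaks. C7-N1 forms and N6-H9 forms. C8-O9 rises to a double bond, and N1-N6 drops to a double bond. The atoms H9, O9, C8, C7, N1 and N6 make up the ring of six atoms at the transition state.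

What would one expect with no numbers at hand? The forecaster reasoned that the nitrogen molecule is a very poor partner, with a very strong triple bond and neither nucleophilic nor electrophilic character. It reasoned that opening the small ring and making a carbonyl group should help, but could not pay for turning the triple bond into a weaker diazene unit. From this the forecaster expected a very high barrier. The forecaster also expected a transition state close to the product side, with the carbon-nitrogen bond largely made and the ring opened. On sequence, the forecaster argued that N6 should pick up the proton only once C7 had begun to bond to N1 and the triple bond had begun to weaken. The heavy-atom changes were therefore expected to come first, and the proton transfer was expected to trail as a separate second phase, giving one saddle point but two stages.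

Now along the path. Conventions first: what follows is electronic energy at B3LYP-D3(BJ)/def2-SVP in the gas phase wherever nothing else is named, with each barrier counted from the complex of the two partners. Also, by bond order is meant the Wiberg bond order in the IAO basis, by charge the IAO charge.

Near the reactant end, check where H9 stands between O9 and N6 and what the C7 to N1 distance is: at 2% of the stretch of the path in which the bonds change the electronic energy at B3LYP-D3(BJ)/def2-SVP in the gas phase is 13.3 kcal/mol above the complex of the two partners, with N6-H9 at 1.80 Å (bond order 0.08), C7-N1 at 2.47 Å (0.03), O9-H9 at 0.97 Å (0.80), C7-C8 at 1.58 Å (0.89).

Where is the top? In the calculation, the transition state lies at 50% of the stretch of the path in which the bonds change. On the position question, the blind forecast that the transition state would be late does not hold: judged by how far the bond changes have come, the transition state is central.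

Next, look past the top, at the same four bonds on the product side: at 76% of the stretch of the path in which the bonds change the electronic energy at B3LYP-D3(BJ)/def2-SVP in the gas phase is 40.4 kcal/mol above the complex of the two partners, with N6-H9 at 1.06 Å (bond order 0.78), C7-N1 at 1.88 Å (0.76), O9-H9 at 1.63 Å (0.11), C7-C8 at 2.30 Å (0.07).

Do the bonds go in separate phases? The blind forecast that the path would run in two stages does not hold: the path runs in one stage. As for C7-N1 against O9-H9, the forecast that C7-N1 would change before O9-H9 along the path stays open: the calculation does not settle it.

Finally the height. The path's own level yields a barrier in electronic energy above the complex of the two partners at B3LYP-D3(BJ)/def2-SVP in the gas phase that comes to 48.8 kcal/mol. The single point on the same geometry gives a barrier in electronic energy above the complex of the two partners at ωB97M-V/def2-TZVP//B3LYP-D3(BJ)/def2-SVP in the gas phase that comes to 64.7 kcal/mol. The blind forecast of 70.0 kcal/mol for the barrier in electronic energy above the complex of the two partners at B3LYP-D3(BJ)/def2-SVP in the gas phase was 21.2 kcal/mol too high.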